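`F[B:8](F)[CH2:1]/[CH:5]=[CH:6]/c1ccco1`

I have to make B8-C6 and break B8-C1 in `F[B:8](F)[CH2:1]/[CH:5]=[CH:6]/c1ccco1>>F[B:8](F)[C@H:6](c1ccco1)[CH:5]=[CH2:1]`. Those are the drawn changes, one bond formed and one bond broken. As drawn, from left to right, this step is a 1,3-borotropic shift of an allylboron compound.

I read the left side. B8 carries two fluorines and is attached to C1. C1 is a methylene carbon joined to C5. C5 and C6 share the double bond, and C6 holds the furan ring. Now the right side. B8 still has both fluorines, and it stands on C6. C6 still holds the furan ring and is joined to C5. C5 and C1 now make up the terminal alkene. So boron has gone from one end of the three-carbon chain to the other. C1-C5 rises to a double bond. C5-C6 drops to a single bond. The furan ring is drawn alike on both sides. That settles the bookkeeping, and I move on.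

How high is the saddle point between these two structures? From where do I count it? What happens to that number on the same geometries at other levels? What does a surrounding medium do to it? I take these in turn.

I fix my terms now: the level is ωB97M-V/def2-TZVP//B3LYP-D3(BJ)/def2-SVP in the gas phase and the energies are given in electronic energy, unless something else is named; a barrier is counted from the reactant at its lowest located minimum. For the height of the saddle point, the calculation gives a 33.2 kcal/mol barrier in electronic energy above the reactant at its lowest located minimum at ωB97M-V/def2-TZVP//B3LYP-D3(BJ)/def2-SVP in the gas phase.

That is one count. Where else can a count begin? The minimum at the reactant end of the path is a starting point of its own. From that minimum I get a 32.7 kcal/mol barrier in electronic energy above the minimum at the reactant end of the path at ωB97M-V/def2-TZVP//B3LYP-D3(BJ)/def2-SVP in the gas phase.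

Now the level. I keep the geometries and change the method for the energy. With the saddle point and the minima on both sides kept as optimised at B3LYP-D3(BJ)/def2-SVP, the barrier in electronic energy above the reactant at its lowest located minimum in the gas phase comes to 34.0 kcal/mol at B3LYP-D3(BJ)/def2-SVP, 29.3 kcal/mol at PBE0-D3(BJ)/def2-SVP, 31.9 kcal/mol at ωB97X-D/def2-SVP, 34.4 kcal/mol at ωB97X-D/def2-TZVP and 33.2 kcal/mol at ωB97M-V/def2-TZVP.

I want each shift on its own, so I take them one at a time.

I begin with this comparison: set against B3LYP-D3(BJ)/def2-SVP, PBE0-D3(BJ)/def2-SVP//B3LYP-D3(BJ)/def2-SVP lowers the barrier, counted from the reactant at its lowest located minimum, by 4.7 kcal/mol, both in electronic energy in the gas phase.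

I stay with the same reference for the next one: set against B3LYP-D3(BJ)/def2-SVP, ωB97X-D/def2-SVP//B3LYP-D3(BJ)/def2-SVP lowers the barrier, counted from the reactant at its lowest located minimum, by 2.1 kcal/mol, both in electronic energy in the gas phase.

One comparison remains: set against B3LYP-D3(BJ)/def2-SVP, ωB97X-D/def2-TZVP//B3LYP-D3(BJ)/def2-SVP moves the barrier, counted from the reactant at its lowest located minimum, by 0.4 kcal/mol, which counts as about the same, both in electronic energy in the gas phase.

Last comes the surrounding medium. I start with one solvent, through two continuum models. Going from the gas phase to a conductor-like polarizable continuum model of acetonitrile at B3LYP-D3(BJ)/def2-SVP, in electronic energy, lowers the barrier, counted from the reactant at its lowest located minimum, by 1.5 kcal/mol. The second model tells me this: going from the gas phase to the SMD (solvation model based on density) continuum model of acetonitrile at B3LYP-D3(BJ)/def2-SVP, in electronic energy, lowers the barrier, counted from the reactant at its lowest located minimum, by 1.1 kcal/mol.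

Then I turn to the other solvent, again through two models. Going from the gas phase to a conductor-like polarizable continuum model of toluene at B3LYP-D3(BJ)/def2-SVP, in electronic energy, moves the barrier, counted from the reactant at its lowest located minimum, by 0.9 kcal/mol, which counts as about the same. The second model tells me this: going from the gas phase to the SMD (solvation model based on density) continuum model of toluene at B3LYP-D3(BJ)/def2-SVP, in electronic energy, moves the barrier, counted from the reactant at its lowest located minimum, by 0.4 kcal/mol, which counts as about the same.

Where does the step lead? The path closes with a 9.0 kcal/mol reaction energy in electronic energy between the minima at the two ends of the path at B3LYP-D3(BJ)/def2-SVP in the gas phase. The step has a 6.8 kcal/mol reaction energy in electronic energy between the minima at the two ends of the path at ωB97M-V/def2-TZVP//B3LYP-D3(BJ)/def2-SVP in the gas phase.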